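Notes to self on the four-membered ring closure between `CC(C)=N` and `C=CN`. Start with what the drawings show. In `C[C:1](C)=[NH:4]`, C1 carries two methyl groups and is doubly bonded to N4, which bears one hydrogen. In `N[CH:8]=[CH2:2]`, C8 carries an amino group and one hydrogen, and C2 is the plain methylene end of the double bond. The product `C[C:1]1(C)[NH:4][CH:8](N)[CH2:2]1` is a saturated ring of four atoms, three carbons and one nitrogen, with the two methyl groups still on C1 and the amino group still on C8.

Bond bookkeeping from the drawings: C1-C2 forms and N4-C8 forms. C8-C2 drops to a single bond, and C1-N4 drops to a single bond as well. So the methylene end goes to the dimethyl carbon, and the ring nitrogen goes to the carbon that holds the amino group. At the saddle point the reacting atoms C1, C2, C8 and N4 form a ring of four atoms.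

The saddle point and the minima on both sides were optimised at B3LYP-D3(BJ)/def2-SVP; the other levels are single points on those geometries.

Questions to keep open. How high is the barrier at the geometry's own level? What does each of the other levels give for this same saddle point? Which way, and by how much, does each differ from the geometry's own level?

Convention before any energy: unless something else is named, an energy here is an electronic energy at B3LYP-D3(BJ)/def2-SVP in the gas phase, and a barrier is counted from the separated molecules.

For the barriers, the barrier in electronic energy above the separated molecules in the gas phase, always with the saddle point and the minima on both sides as optimised at B3LYP-D3(BJ)/def2-SVP, comes to 50.0 kcal/mol at B3LYP-D3(BJ)/def2-SVP, 53.2 kcal/mol at M06-2X/def2-TZVP and 52.3 kcal/mol at ωB97M-V/def2-TZVP.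

Now the shifts, same order of levels. For this ring closure, going from B3LYP-D3(BJ)/def2-SVP to M06-2X/def2-TZVP//B3LYP-D3(BJ)/def2-SVP, in electronic energy in the gas phase, raises the barrier, counted from the separated molecules, by 3.1 kcal/mol. Likewise, going from B3LYP-D3(BJ)/def2-SVP to ωB97M-V/def2-TZVP//B3LYP-D3(BJ)/def2-SVP, in electronic energy in the gas phase, raises the barrier, counted from the separated molecules, by 2.3 kcal/mol.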